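`N#Cc1ccc([C@@H:5]2[CH:9]=[CH:2][CH2:1][C:4](=O)[O:7]2)cc1>>N#Cc1ccc(/[CH:5]=[CH:9]/[CH:2]=[CH2:1])cc1.O=[C:4]=[O:7]`

`O=[C:4]1[CH2:1][CH:2]=[CH:9][C@H:5](C2CCCC2)[O:7]1>>O=[C:4]=[O:7].C1CCC(/[CH:5]=[CH:9]/[CH:2]=[CH2:1])C1`

Read from left to right, both reactions drawn here are of one class: each is a retro-hetero-Diels-Alder loss of carbon dioxide from a 3,6-dihydro-2-pyranone to a diene.

The 4-cyanophenyl member and the cyclopentyl member share one ring and one set of reacting atoms. Each reactant is a six-membered cyclic ester. Going round that ring, the atoms are C5, C9, C2, C1, C4 and O7, and O7 closes back onto C5. C4 is the carbonyl carbon, bonded to O7 and to an exocyclic oxygen; C1 is a methylene group; C2-C9 is the ring's carbon-carbon double bond; C5 carries one hydrogen and the group that varies. Two bonds break: C1-C4 and C5-O7. C1-C2 rises to a double bond, C9-C5 rises to a double bond, O7-C4 rises to a double bond, and C2-C9 drops to a single bond. The one group that is changed sits directly on C5, an atom on the bond C5-O7 that breaks. In the 4-cyanophenyl member this group is a phenyl ring with a cyano group at its para position. In the cyclopentyl member it is a saturated five-membered carbon ring. Each group is bound to C5 through a ring carbon. The products are carbon dioxide, built from C4, O7 and the carbonyl oxygen, and a diene whose chain runs C1, C2, C9, C5, with C1 as a methylene end and the varied group on C5.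

The barriers are given in electronic energy, in the gas phase; which barrier is the lower is said only for gaps over 1.0 kcal/mol; no structure is optimised anew for either level: the geometries are those of B3LYP-D3(BJ)/def2-SVP; either member's barrier starts from the reactant at its lowest located minimum.

The 4-cyanophenyl member's barrier stands at 32.2 kcal/mol and the cyclopentyl member's at 36.9 kcal/mol at B3LYP-D3(BJ)/def2-SVP, a gap of 4.7 kcal/mol with the 4-cyanophenyl member as the lower.

At ωB97M-V/def2-TZVP the barrier is 39.5 kcal/mol for the 4-cyanophenyl member and 42.5 kcal/mol for the cyclopentyl member; the gap is 3.0 kcal/mol, and the lower barrier is the 4-cyanophenyl member's.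

From B3LYP-D3(BJ)/def2-SVP to ωB97M-V/def2-TZVP the 4-cyanophenyl member's barrier moves by +7.3 kcal/mol and the cyclopentyl member's by +5.6 kcal/mol; the gap, the cyclopentyl member's barrier less the 4-cyanophenyl member's, goes from +4.7 kcal/mol to +3.0 kcal/mol: a move of 1.7 kcal/mol.

Over 387 counted pairs, made of 306 reactions of this class, the same change of level moves a barrier by 5.7 kcal/mol in the median and a pair's gap by 0.6 kcal/mol, sizes without sign; eight of ten gaps move by 1.3 kcal/mol or less; the order that is called at B3LYP-D3(BJ)/def2-SVP, in 267 pairs, stands at ωB97M-V/def2-TZVP in 226, is turned round in none and is too close to call in 41; this pair is among those counted.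

Where a further pair of the class comes in, take the gap at B3LYP-D3(BJ)/def2-SVP as the estimate of the gap at ωB97M-V/def2-TZVP, usually to within 1.3 kcal/mol; the barriers themselves move at least twice as far: 5.7 kcal/mol in the median against 0.6 kcal/mol; these numbers are on the change of level alone, not on how true either level is.

This pair's gap moves by 1.7 kcal/mol, beyond the allowance of 1.3 kcal/mol; and the order stands: the lower barrier is the 4-cyanophenyl member's at B3LYP-D3(BJ)/def2-SVP and at ωB97M-V/def2-TZVP.

How often such an estimate holds was counted on some computed cases of the class; for further cases it may hold less often.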